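`N#CC[N:8]=[N+:2]=[N-:5].C/[CH:4]=[CH:9]/C>>C[C@H:4]1[N:8](CC#N)[N:2]=[N:5][C@@H:9]1C`

`N#CC[N:8]=[N+:2]=[N-:5].CO/[CH:4]=[CH:9]/C>>CO[C@H:4]1[N:8](CC#N)[N:2]=[N:5][C@@H:9]1C`

Read from left to right, both reactions drawn here are of one class: each is a 1,3-dipolar cycloaddition of an azide to an alkene.

The single change between the two structures lies on C4 of the alkene: the methyl member carries a methyl group there, and the methoxy member carries a methoxy group, joined to C4 through its oxygen. The changed group thus stands directly on a reacting atom, one that gains a bond. The other alkene carbon, C9, bears a methyl group in each member, and C4 and C9 each carry one hydrogen. The second molecule is common to both reactions: cyanomethyl azide, a chain of the three nitrogens N8, N2 and N5, with the cyanomethyl group on N8, a formal positive charge on N2 and a formal negative charge on N5. In each reaction two bonds form, N8-C4 and N5-C9, and none is drawn as breaking. C4-C9 drops to a single bond, and N8-N2 drops to a single bond, while N2-N5 is drawn double on both sides. The products are neutral five-membered rings made up of C4, N8, N2, N5 and C9, with the cyanomethyl group on N8 and its cyano group untouched.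

The two barriers have one kind of zero: the separated molecules; all barriers here are electronic energies in the gas phase; two barriers that lie 1.0 kcal/mol or less apart count as too close to call; one set of geometries, from B3LYP-D3(BJ)/def2-SVP, serves both levels. At M06-2X/def2-TZVP, the methyl member has a barrier of 21.4 kcal/mol and the methoxy member one of 20.1 kcal/mol; between the two lies a gap of 1.3 kcal/mol, the methoxy member being the lower. At ωB97M-V/def2-TZVP the calculation gives 19.0 kcal/mol for the methyl member and 17.4 kcal/mol for the methoxy member, a gap of 1.6 kcal/mol with the methoxy member as the lower. Between M06-2X/def2-TZVP and ωB97M-V/def2-TZVP the two barriers move by -2.4 kcal/mol (the methyl member) and -2.7 kcal/mol (the methoxy member); with its sign, as the methoxy member's barrier less the methyl member's, the gap reads -1.3 kcal/mol and then -1.6 kcal/mol: a move of 0.3 kcal/mol. Across 490 counted pairs of 505 reactions in this class, a gap moves by 0.2 kcal/mol in the median where a barrier moves by 2.3 kcal/mol (sizes alone), and by 0.4 kcal/mol or less in eight pairs of ten; of the 271 pairs whose gap is called at M06-2X/def2-TZVP, the order is kept at ωB97M-V/def2-TZVP by 256, turned round by none and too close to call for 15; this pair is one of those counted. Should a further pair of this class come up, the estimate of the gap at ωB97M-V/def2-TZVP is the gap at M06-2X/def2-TZVP, to within 0.4 kcal/mol in eight cases of ten; the barriers themselves move at least twice as far: 2.3 kcal/mol in the median against 0.2 kcal/mol; none of these numbers says how accurate either level is. For this pair the gap's move is 0.3 kcal/mol: within the 0.4 kcal/mol of eight in ten; the methoxy member has the lower barrier at M06-2X/def2-TZVP and at ωB97M-V/def2-TZVP alike: the order holds.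

How often such an estimate holds was counted on some computed cases of the class; for further cases it may hold less often.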